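`Cl[C:6]([CH:1]=[CH2:4])=[CH2:2].CO/[CH:3]=[CH:5]/C#N`

Two new bonds have to be made in this step, C4-C5 and C2-C3, and no bond is cut outright. The diene `[CH2:4]=[CH:1][C:6](=[CH2:2])Cl` carries its chlorine on C6, an inner carbon, and offers the two methylene ends C4 and C2. The alkene `CO/[CH:3]=[CH:5]/C#N` bears a methoxy group on C3 and a cyano group on C5. In the drawn structures C4-C1, C6-C2 and C5-C3 each drop to a single bond, while C1-C6 rises to a double bond. The whole change reads `Cl[C:6]([CH:1]=[CH2:4])=[CH2:2].CO/[CH:3]=[CH:5]/C#N>>CO[C@@H:3]1[CH2:2][C:6](Cl)=[CH:1][CH2:4][C@H:5]1C#N`, and the product `CO[C@@H]1CC(Cl)=CC[C@H]1C#N` is a cyclohexene with the methoxy and cyano groups on neighbouring ring carbons. At the saddle point the reacting atoms form a ring of six atoms, in the exo arrangement.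

The structures leave the energy open. How high does this saddle point lie above the two molecules? And does the answer stay the same number when the same geometries are evaluated with another functional or another basis set? A convention is needed before any value can be quoted: barriers are counted from the separated molecules; unless something else is named they are given in electronic energy, in the gas phase, at ωB97M-V/def2-TZVP//B3LYP-D3(BJ)/def2-SVP. Under that convention the calculation gives a barrier of 25.7 kcal/mol in electronic energy above the separated molecules at ωB97M-V/def2-TZVP//B3LYP-D3(BJ)/def2-SVP in the gas phase.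

That value is one of several that belong to the same stationary points. Set side by side, the barrier in electronic energy above the separated molecules in the gas phase, always with the saddle point and the minima on both sides as optimised at B3LYP-D3(BJ)/def2-SVP, comes to 19.6 kcal/mol at B3LYP-D3(BJ)/def2-SVP, 18.9 kcal/mol at B3LYP-D3(BJ)/6-31G(d), 23.2 kcal/mol at B3LYP-D3(BJ)/def2-TZVP, 17.6 kcal/mol at PBE0-D3(BJ)/def2-SVP and 25.7 kcal/mol at ωB97M-V/def2-TZVP. Each alternative can then be referred to the level at which the geometry was optimised. For the other double-zeta basis, in electronic energy in the gas phase, the change from B3LYP-D3(BJ)/def2-SVP to B3LYP-D3(BJ)/6-31G(d)//B3LYP-D3(BJ)/def2-SVP moves the barrier, counted from the separated molecules, by 0.7 kcal/mol, which counts as about the same. With the triple-zeta basis and the functional unchanged, in electronic energy in the gas phase, the change from B3LYP-D3(BJ)/def2-SVP to B3LYP-D3(BJ)/def2-TZVP//B3LYP-D3(BJ)/def2-SVP raises the barrier, counted from the separated molecules, by 3.6 kcal/mol. With the basis kept and the functional exchanged, in electronic energy in the gas phase, the change from B3LYP-D3(BJ)/def2-SVP to PBE0-D3(BJ)/def2-SVP//B3LYP-D3(BJ)/def2-SVP lowers the barrier, counted from the separated molecules, by 2.0 kcal/mol.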